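Bonds to make and break in `[CH3:6][OH:5].CC(C)(c1ccccn1)[CH:9]=[O:8]>>[CH2:6]=[O:5].CC(C)(c1ccccn1)[CH2:9][OH:8]`: H6-C9 and H5-O8 are the new ones, H6-C6 and O5-H5 are the ones lost. As drawn, from left to right, this step is an uncatalysed transfer of two hydrogens from an alcohol to a carbonyl group.

Now the atoms, one molecule at a time. The alcohol `[CH3:6][OH:5]` is methanol: C6 carries three hydrogens, H6 among them, and O5 carries H5. Both hydrogens that travel come from this one small molecule, one off carbon and one off oxygen. The carbonyl partner `CC(C)([CH:9]=[O:8])c1ccccn1` is an aldehyde. Its carbonyl carbon C9 has one hydrogen, the double bond to O8, and a single bond to a quaternary carbon. That neighbouring carbon bears two methyl groups and a pyridine ring, attached through the ring carbon next to the nitrogen. The pyridine ring has six atoms and stays as drawn on both sides of the arrow.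

Where each hydrogen lands: H6 goes from C6 to C9, and H5 goes from O5 to O8. Carbon-bound hydrogen ends on carbon, oxygen-bound hydrogen ends on oxygen. Two bonds form, two break, and a further pair changes order: C6-O5 rises to a double bond, and C9-O8 drops to a single bond. No carbon-carbon bond changes, and no bond to nitrogen.

The ends of the step, read left to right: C6 finishes with two hydrogens and the double bond to O5, and that is formaldehyde, `[CH2:6]=[O:5]`. C9 finishes with two hydrogens, H6 among them, and O8 carries the former H5: the product `CC(C)(CO)c1ccccn1` is a primary alcohol. Each side of the arrow holds one alcohol and one carbonyl compound, with the roles swapped. Methanol's hydroxyl carbon becomes a carbonyl carbon, and the aldehyde's carbonyl carbon becomes a hydroxyl carbon.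

Substituents at the reacting centres, as drawn: C6 has plain hydrogens beside O5, while C9 has its hydrogen and the quaternary carbon with its two methyl groups and pyridine ring. Every species is neutral as drawn. The reacting atoms are C6, O5, H5, O8, C9 and H6.

Counted from the complex of the two partners, the energies are electronic, at B3LYP-D3(BJ)/def2-SVP in the gas phase; how far a bond has come is measured by the share made of its change in Wiberg bond order from end to end of the path. The barrier comes to 30.8 kcal/mol, the reaction energy to +6.0 kcal/mol. The saddle point in numbers: H6-C9 1.33 Å (bond order 0.47), H5-O8 1.20 Å (bond order 0.43), H6-C6 1.34 Å (bond order 0.46) and O5-H5 1.18 Å (bond order 0.44). 50%: so far, on the mean, the four forming and breaking bonds have come at the saddle point; over 93 steps of the class, computed alike, the median is 51%, and the middle eight tenths run from 48% to 53%: this step lies inside that span. Up to a reaction energy of +5.8 kcal/mol, their median, these steps make up the less uphill half, with saddle points at a median of 50%; the other half at 52%: in this class the bonds have come less far at the saddle points of the less uphill steps; this step is of the more uphill half. Three classes, computed alike and ordered by their median reaction energies, each with that median and, behind it, the median of how far the bonds have come at its saddle points: a 1,5-electrocyclisation of an N-vinyl nitrile imine, 104 steps: -39.9 kcal/mol, 26%; a six-electron ring closure of a dienylketene to a cyclohexa-2,4-dienone, 118 steps: -28.6 kcal/mol, 27%; this step's class, 93 steps: +5.8 kcal/mol, 51%. Eight of ten or more of the steps of this step's class keep within 3 points of its median; allow for as much on a next step of the class; less far the less uphill that next step is. At the more reliable ωB97M-V/def2-TZVP the median reaction energy for the 1,5-electrocyclisation of an N-vinyl nitrile imine would be about -51 kcal/mol in place of -39.9 kcal/mol.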